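Let us start with what is drawn on the board: `CC/[CH:4]=[CH:7]\[CH2:2][O:9][CH:8]=[CH2:6]`. An oxygen, O9, sits between a vinyl group, C8 and C6, and a methylene carbon, C2. C2 is attached to the alkene C7 and C4, and C4 carries an ethyl group, drawn cis to C2 across the double bond. C6 is a plain methylene end with nothing but hydrogens on it.

The product is `CC[C@H:4]([CH2:6][CH:8]=[O:9])[CH:7]=[CH2:2]`. Reading one drawing against the other, C6-C4 forms and O9-C2 breaks. C8-O9 rises to a double bond, and so we get an aldehyde. C2-C7 rises to a double bond, giving a new vinyl group. C6-C8 drops to a single bond, and C7-C4 drops to a single bond. C4 becomes a stereocentre bearing the ethyl group. The reacting atoms form a ring of six atoms at the transition state, and the shape on this path is a boat.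

What would one expect with only these drawings in hand? The forecaster reasoned that no substituent here would polarise the process strongly. It therefore expected the bond that forms and the bond that breaks to change together. It also expected a single stage, with no intermediate on the way. The forecaster judged that both bond changes should be partial at the top of the path, and its guess for the transition state was central. For the barrier, the forecaster thought that a plain alkyl-substituted ether of this kind would have an ordinary chair value, and that the boat should add something to it through the eclipsed arrangement of the two double bonds.

Now we walk along the path. Two conventions are needed: the level is B3LYP-D3(BJ)/def2-SVP in the gas phase and the energies are given in electronic energy, unless something else is named; a barrier is counted from the minimum at the reactant end of the path. Also, the bond orders are of Wiberg's kind, in the IAO basis.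

We look at the middle of the stretch, with our eyes on the two ends of the six-atom ring, the carbon-carbon contact and the carbon-oxygen bond: 49% into the stretch of the path in which the bonds change, the electronic energy at B3LYP-D3(BJ)/def2-SVP in the gas phase stands at 31.1 kcal/mol above the minimum at the reactant end of the path; C6-C4 is 2.37 Å long (bond order 0.39), O9-C2 is 2.11 Å long (0.25).

Where does the top of the path lie relative to that point? In the calculation, the transition state lies at 40% of the stretch of the path in which the bonds change. On that location, the blind forecast that the transition state would be central holds: judged by how far the bond changes have come, the transition state is central.

How high is the top? The path's own answer is a 32.2 kcal/mol barrier in electronic energy above the minimum at the reactant end of the path at B3LYP-D3(BJ)/def2-SVP in the gas phase. A single-point energy on the same geometries yields a 38.1 kcal/mol barrier in electronic energy above the minimum at the reactant end of the path at ωB97M-V/def2-TZVP//B3LYP-D3(BJ)/def2-SVP in the gas phase. The blind forecast of 31.0 kcal/mol for the barrier in electronic energy above the minimum at the reactant end of the path at B3LYP-D3(BJ)/def2-SVP in the gas phase came out 1.2 kcal/mol too low, which counts as a hit.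

Which of the two bonds has come how far? O9-C2 reaches half of its change at 33% of the stretch of the path in which the bonds change, and C6-C4 reaches half of its change at 57% of that stretch. As for the sequence, the blind forecast that the two bonds would change together along the path does not hold: along the path C6-C4 lags behind O9-C2.

Next we go to the product end and ask where the same two atom pairs stand there: 97% into the stretch of the path in which the bonds change, the electronic energy at B3LYP-D3(BJ)/def2-SVP in the gas phase stands at 2.2 kcal/mol above the minimum at the reactant end of the path; C6-C4 is 1.70 Å long (bond order 0.90), O9-C2 is 2.49 Å long (0.02).

What remains is the shape of the whole profile, and here the blind forecast that the path would run in one stage holds: the path has a single stage.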